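Which bonds have to be made and broken here, and between which labelled atoms? You read them off the reaction as drawn: `FC(F)[C:8]#[N+:2][S-:3].C[C:6](c1ncco1)=[O:7]>>C[C@@:6]1(c2ncco2)[S:3][N:2]=[C:8](C(F)F)[O:7]1`. The step drawn here, read from left to right, is a 1,3-dipolar cycloaddition of a nitrile sulfide to a carbonyl group.

C8-O7 and S3-C6 are the two new bonds, and you find both on the product side alone. What is lost? No bond breaks outright, but C8-N2 drops from a triple to a double bond, and O7-C6 drops from a double to a single bond.

Now take the molecules in turn. On the left you have `FC(F)[C:8]#[N+:2][S-:3]`, a carbon, nitrogen and sulfur chain running C8, N2, S3, with a formal positive charge on N2 and a formal negative charge on S3. A difluoromethyl group stands on C8. Its partner, `C[C:6](=[O:7])c1ncco1`, is a ketone: the carbonyl carbon C6 bears a methyl group and an oxazole ring, attached through the ring carbon between that ring's nitrogen and oxygen. And on the right? You have one molecule, `C[C@:6]1(c2ncco2)[O:7][C:8](C(F)F)=[N:2][S:3]1`, with no formal charges. It holds a new five-membered ring next to the oxazole. In this product, C6 is a stereocentre, drawn in one configuration.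

The two reaction energies told here are taken between the separate, relaxed molecules of the two sides, as the product side's energy less the reactant side's; a single level serves throughout, B3LYP-D3(BJ)/def2-SVP in the gas phase, for geometries and harmonic frequencies too; in this class two molecules become one; each species counts as an ideal gas at 1 atm, 298.15 K. The electronic reaction energy of this step, -34.4 kcal/mol, becomes -16.9 kcal/mol in free energy: the correction amounts to +17.5 kcal/mol. By itself the entropy term is +15.3 kcal/mol: of two molecules' translation and rotation only one molecule's is left in the product; the rest of the correction, +2.2 kcal/mol, is zero-point energy and thermal enthalpy. Over all 22,021 computed steps in which two molecules become one, whatever their class, none larger than 28 non-hydrogen atoms, the corrections centre on a median of +18.1 kcal/mol, with four in five between +16.1 kcal/mol and +19.7 kcal/mol; without a class to go by, the estimate is the electronic reaction energy plus 18.1 kcal/mol, give or take 2.0 kcal/mol. The margin is too narrow for some kinds of joining, though, whose correction is only about 15 kcal/mol. Set apart as this class, 63 counted steps show a median correction of +17.1 kcal/mol, with +15.7 kcal/mol to +18.1 kcal/mol for four in five; this step's own correction lies inside that range. For a further step of the class: add 17.1 kcal/mol to its electronic reaction energy to obtain the one in free energy; margin 1.4 kcal/mol, that range's farthest reach from its median; the margins told here describe the correction's spread, not the reaction energy's accuracy. Here the rule by the count of molecules yields -16.3 kcal/mol and the calculation -16.9 kcal/mol: a gap of 0.6 kcal/mol, inside that rule's margin of 2.0 kcal/mol. Worked with the class's median, -34.4 kcal/mol plus 17.1 kcal/mol comes to -17.3 kcal/mol, 0.4 kcal/mol from the computed -16.9 kcal/mol, inside the class's margin of 1.4 kcal/mol; of the two the class's rule lands nearer. This step's electronic reaction energy is better taken from ωB97M-V/def2-TZVP, which on the same geometries gives -43.3 kcal/mol.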